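The 3-methoxyphenyl member is drawn as `[CH3:3][OH:8].COc1cccc([C:9](C(F)F)=[O:4])c1>>[CH2:3]=[O:8].COc1cccc([C@H:9](C(F)F)[OH:4])c1`, and the 2-pyridyl member as `[CH3:3][OH:8].FC(F)[C:9](c1ccccn1)=[O:4]>>[CH2:3]=[O:8].FC(F)[C@@H:9](c1ccccn1)[OH:4]`.

Taken from left to right as drawn, the one reaction is an uncatalysed transfer of two hydrogens from an alcohol to a carbonyl group and so is the other.

The single change between the two structures is the ring group on C9: a 3-methoxyphenyl group in the 3-methoxyphenyl member, a 2-pyridyl group in the 2-pyridyl member. On the left-hand side of each reaction stand methanol, with C3 bonded to O8, and a ketone whose carbonyl carbon C9 bears the ring group, a difluoromethyl group and O4. On the right-hand side stand formaldehyde, made up of C3, O8 and two hydrogens, and a secondary alcohol. In both reactions, the right-hand side has two bonds that are absent on the left-hand side, H3-C9 and H8-O4, while H3-C3 and O8-H8 are gone. C3-O8 rises to a double bond, and C9-O4 drops to a single bond. The varied group sits directly on C9, an atom whose bonds change, on both sides of the reaction. The ring carbon bonded to C9 has the ring nitrogen of the 2-pyridyl group as a direct neighbour. In the 3-methoxyphenyl group, one ring carbon separates that carbon from the ring carbon bearing the methoxy group.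

The four numbers rest on the structures optimised in the gas phase; a reaction energy is, for both members, the difference between the separate, relaxed molecules of the two sides, left-hand side subtracted from right-hand side; a difference of 1.0 kcal/mol or less is too close to call; above that, the lower reaction energy is the more negative or less positive one; the reaction energies compared are electronic ones, from the single level B3LYP-D3(BJ)/def2-SVP.

In the gas phase, 4.6 kcal/mol is computed as the reaction energy of the 3-methoxyphenyl member, -1.5 kcal/mol as that of the 2-pyridyl member: the 2-pyridyl member is lower in reaction energy by 6.1 kcal/mol.

In a conductor-like polarizable continuum model of toluene the reaction energy of the 3-methoxyphenyl member is 4.5 kcal/mol and that of the 2-pyridyl member -0.6 kcal/mol, so that the 2-pyridyl member lies 5.1 kcal/mol lower.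

The difference, the 2-pyridyl member's reaction energy less the 3-methoxyphenyl member's, is itself a reaction energy: that of a formal exchange, the 2-pyridyl member's reaction run forwards and the 3-methoxyphenyl member's run backwards.

As the medium changes, the 3-methoxyphenyl member's reaction energy shifts by -0.1 kcal/mol, the 2-pyridyl member's by +0.9 kcal/mol: the difference goes from -6.1 kcal/mol to -5.1 kcal/mol, a change of 1.0 kcal/mol.

From 215 reactions of this class 242 pairs were formed and counted: by size, reaction energies shift by 0.5 kcal/mol in the median and differences change by 0.3 kcal/mol; eight in ten differences change by no more than 0.6 kcal/mol; 153 pairs can be ranked in the gas phase, and in the conductor-like model of toluene the ranking is unchanged in 146, reversed in none and lost, as too close, in 7; that count includes this pair.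

If a further pair from the class is to be judged, take the difference as it stands in the gas phase and use that value in the conductor-like model of toluene: eight pairs out of ten stay within 0.6 kcal/mol; of the 153 ranked pairs the ranking survives in 146; single reaction energies are shifted more, but less than twice as much: 0.5 kcal/mol against 0.3 kcal/mol in the median; the accuracy of the continuum model is not what these counts test.

In this pair the difference changes by 1.0 kcal/mol, outside the rule's 0.6 kcal/mol; in the gas phase as in the conductor-like model of toluene, the lower reaction energy belongs to the 2-pyridyl member.

How often such an estimate holds was counted on some computed cases of the class; for further cases it may hold less often.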